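Notes to self on a forecast-versus-calculation check. The forecaster could see the drawn structures, the list of bonds that change, the level and the medium. It could see no number from the calculation.

The structures first. The reactants are `C[NH:3][CH:8]=[O:1]` and `N[C:4]#[N:2]`, and the product is one molecule, `C[N:3]1[N:2]=[C:4](N)[O:1][CH2:8]1`. Reading the drawings: N3-N2 forms, C4-O1 forms, C8-H3 forms, and N3-H3 breaks. In the product N3, N2, C4, O1 and C8 sit in a five-membered ring, and the former H3 stands on C8. In the reactant H3 stands on N3, which is bonded to C8. The reacting atoms at the saddle point make a ring of six atoms, H3 included.

Now the forecast. The forecaster reasoned that this step should be costly. It reasoned that the amide would give up its internal stabilisation, and that both multiple bonds would have to be given up in part. The forecaster thought the shift of the hydrogen to the neighbouring carbon would need a tight three-centre arrangement, and that this would be awkward to combine with the two ring-closing bonds. It reasoned that the amino group on the nitrile carbon would make that carbon a poorer target for the oxygen. The forecaster pictured a product with a weak nitrogen-nitrogen bond, so it expected the step to cost energy overall. The forecaster concluded that the transition state would therefore be late. For the carbon-oxygen bond it expected a distance well toward bonding, and for the nitrogen-hydrogen bond it expected a stretched bond with the hydrogen bridging toward the formyl carbon.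

Then the geometry from the calculation. The saddle point has C8-H3 at 1.17 Å and N3-N2 at 2.10 Å and C4-O1 at 2.20 Å and N3-H3 at 1.67 Å at the transition state.

A convention before any bond order: the bond orders are of Wiberg's kind, in the IAO basis and the charges are IAO charges, at B3LYP-D3(BJ)/def2-SVP on the data set's geometries. For the hydrogen transfer the calculation gives C8-H3 with a bond order of 0.67 at the transition state and N3-H3 with a bond order of 0.18. For the two ring-closing bonds: the bond order of C4-O1 at the transition state, 0.20, is smaller than that of N3-N2, 0.30. On the two bonds to H3: C8-H3 has made 72% of its change in bond order at the transition state, and N3-H3 has made 81% of its change in bond order. On the heavy-atom bonds: N3-N2 has made 30% of its change in bond order, and C4-O1 has made 20% of its change in bond order. Comparing across the two sets: C8-H3 is further along than N3-N2 at the transition state, and at the transition state, C4-O1 is less advanced than N3-H3. Averaged, the four forming and breaking bonds have made 51% of their change in bond order on average at the transition state. The calculation also gives a synchronicity of 0.66 at the transition state.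

Energies next, with the convention up front: energies are given in electronic energy at B3LYP-D3/TZVP in the gas phase, unless something else is named, and a barrier is counted from the separate reactants, each as the data set optimised it on its own. The energies are the RGD1 data set's own, at B3LYP-D3/TZVP; the set assigned the saddle point to this reaction with a trained classifier and reports no path followed from it at a DFT level; bond orders and charges are ours, at B3LYP-D3(BJ)/def2-SVP on the data set's geometries. The calculation gives a 93.1 kcal/mol barrier in electronic energy at B3LYP-D3/TZVP in the gas phase (above the separate reactants, each as the data set optimised it on its own). Between the two sides it gives a 21.2 kcal/mol reaction energy in electronic energy at B3LYP-D3/TZVP in the gas phase (between the molecules of the two sides, each as the data set optimised it on its own). For the back reaction it gives a reverse barrier of 71.9 kcal/mol in electronic energy at B3LYP-D3/TZVP in the gas phase (above the product as the data set optimised it on its own).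

Verdicts, item by item. On the barrier: the blind forecast of 68.0 kcal/mol for the barrier in electronic energy at B3LYP-D3/TZVP in the gas phase (above the separate reactants, each as the data set optimised it on its own) came out 25.1 kcal/mol too low. On the position of the saddle point: the blind forecast that the transition state would be late does not hold: this is a central transition state. On the ring-closing bond to oxygen: the blind forecast of 1.85 Å for C4-O1 at the transition state came out 0.35 Å too short. On the bond that hands over the hydrogen: the forecast of 1.35 Å for N3-H3 came out 0.32 Å too short.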